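`Cl[C:1]#[N+:7][O-:2].CC/[CH:5]=[CH:8]\C`

Student: What happens to this ring closure when the ethyl group on C5 is swapped for a trimethylsilyl group?

Tutor: That swap is the single change between the two structures. The ethyl member is `Cl[C:1]#[N+:7][O-:2].CC/[CH:5]=[CH:8]\C>>CC[C@@H:5]1[O:2][N:7]=[C:1](Cl)[C@@H:8]1C` and the trimethylsilyl member is `Cl[C:1]#[N+:7][O-:2].C[Si](C)(C)/[CH:5]=[CH:8]\C>>C[Si](C)(C)[C@H:5]1[O:2][N:7]=[C:1](Cl)[C@H:8]1C`. Both share the partner `[O-:2][N+:7]#[C:1]Cl`, and both keep the methyl group on C8. Now see where the varied group sits. It stands directly on a reacting atom: C5 gains a bond to O2, and O2-C5 forms at the very carbon that carries the group. The second new bond, C1-C8, forms at the neighbouring carbon, one atom away from the group. C8-C5 drops to a single bond, C1-N7 drops from a triple to a double bond, and the product holds a five-membered ring of C5, O2, N7, C1 and C8.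

That leaves several open questions. How high is the barrier in each member? How far has each new bond come at the transition state? Where does the charge sit on the two carbons of the old double bond? And where does each reaction end?

Take the barrier to begin with. Unless something else is named, an energy here is an electronic energy at ωB97M-V/def2-TZVP on geometries from B3LYP-D3(BJ)/def2-SVP in the gas phase, and a barrier is counted from the separated molecules. In the calculation, from the ethyl member to the trimethylsilyl member the barrier in electronic energy above the separated molecules at ωB97M-V/def2-TZVP//B3LYP-D3(BJ)/def2-SVP in the gas phase goes down by 1.5 kcal/mol, from 8.8 kcal/mol to 7.3 kcal/mol.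

Next, look inside each transition state, where the reacting atoms form a ring of five. For this part, the charges are IAO charges and the bond orders are of Wiberg's kind, in the IAO basis, at B3LYP-D3(BJ)/def2-SVP. The optimised structures place the saddle point on the path: the transition state is early in both members. Begin with O2-C5, the bond at the atom carrying the group, and then go on to C1-C8. How far has each come, and what do the atoms at their far ends carry? The two members are about the same in the share of its change in bond order that C1-C8 has made, the share of its change in bond order that O2-C5 has made, the charge on C1 and the charge on O2, all at the transition state.

Now turn to C5 itself, the carbon where the swap was made. The calculation finds that the charge on C5 at the transition state of the ethyl member, -0.10 e, is more positive than that at the transition state of the trimethylsilyl member, -0.40 e. Then comes its neighbour C8, where the charge on C8 at the transition state of the ethyl member, -0.14 e, is more negative than that at the transition state of the trimethylsilyl member, -0.11 e.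

Where does each step end, once the ring is closed? As computed, the reaction energy in electronic energy between the separate, relaxed molecules of the two sides at ωB97M-V/def2-TZVP//B3LYP-D3(BJ)/def2-SVP in the gas phase for the ethyl member, -62.9 kcal/mol, is lower than that for the trimethylsilyl member, -59.3 kcal/mol.

There is a second look at the same pair of barriers, from the calculation that gave the geometries: the barrier in electronic energy above the separated molecules at B3LYP-D3(BJ)/def2-SVP in the gas phase for the trimethylsilyl member, 1.2 kcal/mol, is lower than that for the ethyl member, 3.7 kcal/mol.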